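The problem as it is set: for the step `[H]/N=[CH:5]/[C:7](O)=[C:8]=C>>C=[CH:8][C:7](O)=[C:5]=N`, how high is the barrier above the reactant, and how long are C8-H5 and C5-H5 at the transition state? The answer is wanted in the following convention. Bond orders (Wiberg, IAO basis) and IAO charges are ours, at B3LYP-D3(BJ)/def2-SVP on the geometries of the RGD1 data set. The saddle point and the energies are that set's own: electronic energies at B3LYP-D3/TZVP in the gas phase, each side as the set optimised it. The set assigned the saddle point to this reaction with a trained classifier, and it reports no path followed from it at a DFT level.

What has to be known to begin with? Which bonds change. In the reactant H5 sits on the imine carbon C5, and C5 is bonded to C7, which bears the hydroxyl group and is bonded to the allene carbon C8. In the product the former H5 sits on C8. So C5-H5 breaks and C8-H5 forms, and the reacting atoms C5, C7, C8 and H5 make a ring of four atoms at the transition state.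

What would one say of the height from the structures alone? The forecaster reasoned that a hydrogen bridging two carbons in so small a ring should overlap poorly and cost a great deal. It thought that the in-plane pi bond at C8 could take up the hydrogen without twisting, and that the allene angle should bend readily. The forecaster judged that the barrier should sit in the middle of the range it thought usual for four-centre shifts to such carbons. For the geometry it expected both partial bonds to hydrogen to be long and comparable, with the forming one expected slightly longer.

How high, then? The computed climb is a barrier of 55.1 kcal/mol above the reactant. On that height, the blind forecast of 68.0 kcal/mol for the barrier came out 12.9 kcal/mol too high. What separates the two sides? The calculation finds a reaction energy that comes to -2.9 kcal/mol, and the way back has a reverse barrier above the product that comes to 58.0 kcal/mol.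

Where does H5 stand at the saddle point? The optimised structure has 1.42 Å for C8-H5 and 1.45 Å for C5-H5 at the transition state. For the new bond, the forecast of 1.48 Å for C8-H5 came out 0.06 Å too long, which counts as a hit. The forecast of 1.45 Å for C5-H5 came out exactly right, which counts as a hit. How much bonding do these lengths carry? The hydrogen shows C8-H5 with a bond order of 0.44 and C5-H5 with a bond order of 0.42.

In short: a barrier of 55.1 kcal/mol above the reactant at B3LYP-D3/TZVP; C8-H5 at 1.42 Å and C5-H5 at 1.45 Å at the transition state.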